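`CO[C:2]1=[C:9](Cl)[CH2:5][O:7][C:6](=O)[CH2:4]1>>CO[C:2]([C:9](Cl)=[CH2:5])=[CH2:4].O=[C:6]=[O:7]`

`O=[C:6]1[CH2:4][C:2](c2ccccc2)=[C:9](Cl)[CH2:5][O:7]1>>O=[C:6]=[O:7].Cl[C:9]([C:2](c1ccccc1)=[CH2:4])=[CH2:5]`

As drawn, from left to right, either reaction is a retro-hetero-Diels-Alder loss of carbon dioxide from a 3,6-dihydro-2-pyranone to a diene.

In the methoxy member and the phenyl member alike, the reactant is a six-membered ring of five carbons and one oxygen, a cyclic ester with a carbon-carbon double bond. Going round the ring, C2 carries a double bond to C9, C9 bears chlorine and joins the methylene C5, C5 joins the ring oxygen O7, O7 joins the carbonyl carbon C6, C6 joins the methylene C4, and C4 joins C2. Two bonds break, C4-C6 and C5-O7, and no new connection between atoms forms. In the chain that remains, C4-C2 rises to a double bond, C9-C5 rises to a double bond and C2-C9 drops to a single bond. O7-C6 also rises to a double bond, and C6 keeps its carbonyl oxygen. The one group that differs stands on C2: a methoxy group, bonded through its oxygen, in the methoxy member and a phenyl ring in the phenyl member. C2 lies in neither breaking bond; it stands next to C4, an end of C4-C6. The products are carbon dioxide, made up of C6, O7 and the carbonyl oxygen, and a diene running C4, C2, C9, C5, with methylene ends at C4 and C5, chlorine on C9 and the varied group on C2.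

Two barriers that lie 1.0 kcal/mol or less apart count as too close to call; either member's barrier starts from the reactant at its lowest located minimum; both kinds of energy rest on the geometries computed at B3LYP-D3(BJ)/def2-SVP, and the harmonic frequencies are computed there too; the level B3LYP-D3(BJ)/def2-SVP and the gas phase apply to every barrier here; for the free energies every molecule counts as an ideal gas at 1 atm and 298.15 K.

For the methoxy member the barrier in electronic energy is 32.5 kcal/mol, for the phenyl member it is 39.0 kcal/mol; between the two lies a gap of 6.5 kcal/mol, the methoxy member being the lower.

The barriers in free energy are 31.0 kcal/mol for the methoxy member and 37.1 kcal/mol for the phenyl member: the methoxy member has the lower barrier, by 6.1 kcal/mol.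

With the change of the kind of energy the methoxy member's barrier moves by -1.5 kcal/mol and the phenyl member's by -1.9 kcal/mol; the gap, the phenyl member's barrier less the methoxy member's, goes from +6.5 kcal/mol to +6.1 kcal/mol: a move of 0.4 kcal/mol.

With 387 pairs of 306 reactions of this class counted, by size, the median move is 2.1 kcal/mol for a barrier and 0.5 kcal/mol for a gap, and eight gaps of ten move by 1.1 kcal/mol or less; among the 267 pairs with a called gap in electronic energy the order is the same in free energy for 242, the other way round for 1 and too close to call for 24; the count takes in this pair too.

When a further pair of the class is taken up, the gap in electronic energy stands for the gap in free energy, give or take 1.1 kcal/mol in eight cases of ten; a single barrier is another matter: its median move, 2.1 kcal/mol, is at least twice the gap's, 0.5 kcal/mol; these numbers are on the change of the kind of energy alone, not on how true the harmonic treatment is.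

With 0.4 kcal/mol, the move of this pair's gap lies within the allowance of 1.1 kcal/mol; the order of the two holds, with the methoxy member the lower in electronic energy as in free energy.

How often such an estimate holds was counted on some computed cases of the class; for further cases it may hold less often.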